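Notes on which bonds get made and broken, by atom label, starting from the drawing: `C[BH-:1](C)[N+:8](c1ccc(F)cc1)=[CH2:5]>>C[B:1](C)[N:8](c1ccc(F)cc1)[CH3:5]`.

As drawn, from left to right, this step is a hydride shift from boron to carbon in the Lewis adduct of a borane and an imine.

The step starts from the Lewis adduct of the borane and the imine, and the B-N bond stays; the saddle point and the path are computed here for that adduct alone, in the gas phase.

H1-C5 is the new bond on the product side, and B1-H1 is the bond that is gone: H1 passes from B1 to C5. C5-N8 drops to a single bond. On the left stands one molecule with two formal charges, negative on B1 and positive on N8. B1 has four neighbours: two methyl groups, H1 and N8. H1 is the only hydrogen on B1 in the drawing. N8 has three partners: B1, the methylene end C5 through a double bond, and a phenyl ring with fluorine para to N8. C5 carries two hydrogens of its own besides its link to N8. On the right stands one neutral molecule, an aminoborane, with no formal charge on any atom. B1 now has three neighbours, the two methyl groups and N8, and carries no hydrogen. N8 has three single bonds, to B1, to C5 and to the ring. C5, with the former H1 on it, is a methyl group with three hydrogens, bonded to N8.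

The comparison is of electronic energies in the gas phase; each reaction energy is taken between the reactant and the product, each at its lowest located minimum; both levels are run on one set of geometries, from B3LYP-D3(BJ)/def2-SVP.

This step's reaction energy reads -37.4 kcal/mol at B3LYP-D3(BJ)/def2-SVP and -36.3 kcal/mol at B3LYP-D3(BJ)/def2-TZVP; the shift is +1.1 kcal/mol.

In this class, with 108 steps counted, the same change of level shifts the reaction energy by +1.3 kcal/mol in the median, by +0.9 kcal/mol to +1.6 kcal/mol in eight of ten; among those counted, this step lies inside that span.

With a further step of this class in hand, the estimate of the reaction energy at B3LYP-D3(BJ)/def2-TZVP is the value at B3LYP-D3(BJ)/def2-SVP plus 1.3 kcal/mol, usually to within 0.4 kcal/mol, as far as that span reaches from the median; what the margin covers is the shift's spread among the counted steps, not the error of either level.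

Worked on this step, -37.4 kcal/mol plus 1.3 kcal/mol makes -36.1 kcal/mol, where B3LYP-D3(BJ)/def2-TZVP gives -36.3 kcal/mol; the two values lie 0.2 kcal/mol apart, inside the margin; the rule aside, 1.1 kcal/mol separates the value at B3LYP-D3(BJ)/def2-SVP from the value at B3LYP-D3(BJ)/def2-TZVP.

How often such an estimate holds was counted on some computed cases of the class; for further cases it may hold less often.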